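The forecaster could see the structures, the bonds that change, the level and the medium; it could see no number of the calculation, neither an energy nor a distance. The reaction as drawn is `[CH:1]#[N+:5][NH-:6].CCO[C:9]1=[CH:4]CCC1>>CCO[C@@:9]12CCC[C@@H:4]1[CH:1]=[N:5][NH:6]2`. As drawn, from left to right, this step is a 1,3-dipolar cycloaddition of a nitrile imine to an alkene. Partner A is `[CH:1]#[N+:5][NH-:6]`, which bears C1, N5 and N6, and partner B is `CCO[C:9]1=[CH:4]CCC1`, which bears C4 and C9.

What do the drawings fix? Partner A is a chain of three heavy atoms, with a positive charge drawn on N5 and a negative charge on N6, which carries a hydrogen. C1 carries a hydrogen as well and is joined to N5 by a triple bond. Partner B is a ring of five carbons with a double bond between C4 and C9. C9 also bears the ethoxy group, and C4 carries one hydrogen. Two bonds form, C1-C4 and N6-C9. C1-N5 drops to a double bond and C4-C9 drops to a single bond. The product is drawn with a new ring of five atoms, C1, N5, N6, C9 and C4, and this ring shares C4-C9 with the carbocycle.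

How should the two new contacts compare at the transition state? The forecaster reasoned that the ethoxy group would push electron density onto C4. It reasoned that C4 would pair with C1, the more electrophilic end of partner A. The forecaster expected C9 to carry partial positive character and to pair with N6. It expected C1-C4 to be the shorter contact. N6-C9 should stay long, because the nitrogen end would be the less reactive terminus and C9 would be shielded by the ethoxy group and the ring.

How high should the climb be? The forecaster thought that partner A would be highly reactive, with little distortion penalty. It judged partner B to be strongly activated, so the barrier should be low. Attack at the trisubstituted carbon and the bending of partner A should add to it, and counting from the weakly bound complex should add a little more.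

Where on the path should the transition state lie? The forecaster expected it to be early, since the step should be strongly exothermic with a low barrier.

What does the calculation say of the climb? Unless something else is named, barriers are counted from the complex of the two partners and given in electronic energy, in the gas phase, at ωB97M-V/def2-TZVP//B3LYP-D3(BJ)/def2-SVP. For this step it gives a 14.0 kcal/mol barrier above the complex of the two partners, in electronic energy at ωB97M-V/def2-TZVP//B3LYP-D3(BJ)/def2-SVP in the gas phase. The blind forecast of 11.0 kcal/mol for the barrier in electronic energy above the complex of the two partners at ωB97M-V/def2-TZVP//B3LYP-D3(BJ)/def2-SVP in the gas phase was 3.0 kcal/mol too low. The step as a whole carries a reaction energy of -63.0 kcal/mol between the minima at the two ends of the path, in electronic energy at ωB97M-V/def2-TZVP//B3LYP-D3(BJ)/def2-SVP in the gas phase.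

Where do the forming bonds stand at the top of the climb? The new carbon-carbon bond comes with a C1-C4 distance of 1.51 Å at the product end of the path, and the optimised saddle structure has a C1-C4 distance of 2.18 Å at the transition state. The forecast of 2.20 Å for C1-C4 was 0.02 Å too long, which counts as a hit. The new carbon-nitrogen bond comes with an N6-C9 distance of 1.47 Å at the product end of the path, and the same saddle structure has an N6-C9 distance of 2.75 Å at the transition state. The forecast of 2.60 Å for N6-C9 was 0.15 Å too short, which counts as a hit.

Which motion carries the structure across the top? The computed saddle point has a single imaginary frequency of 344i cm-1. C1-C4 makes up 80% of the stretching of the two forming bonds in the imaginary mode, and N6-C9 makes up 20% of the stretching of the two forming bonds in the imaginary mode.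

How much charge has crossed between the partners? By bond order is meant the Wiberg bond order in the IAO basis, by charge the IAO charge, at B3LYP-D3(BJ)/def2-SVP. In the optimised structure, partner A has taken up 0.16 e of charge at the transition state, and partner B has given up 0.16 e of charge at the transition state.

How far have the bonds come? The two forming bonds stand at a bond order of 0.31 for C1-C4 at the transition state and a bond order of 0.11 for N6-C9. The bonds within the partners stand at a bond order of 1.99 for C1-N5, a bond order of 1.50 for C4-C9 and a bond order of 1.49 for N5-N6. C1-C4 has covered 31% of the way to its product bond order, and N6-C9 has covered 12% of the way to its product bond order. On average the two forming bonds stand at 21% of their change in bond order. The blind forecast that the transition state would be early holds: the transition state is early.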